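`CC(C)C[C@@:3]1(C)[CH:7]=[CH:6][CH2:8][S:1]1(=O)=O`

Do C3-S1 and C8-S1 both have to break in `CC(C)C[C@@:3]1(C)[CH:7]=[CH:6][CH2:8][S:1]1(=O)=O>>CC(C)C/[C:3](C)=[CH:7]/[CH:6]=[CH2:8].O=[S:1]=O`, and what has to happen along the carbon chain between C3 and C8?

As drawn, from left to right, this step is a cheletropic loss of sulfur dioxide from a 3-sulfolene to a diene.

Yes, both of those bonds break, and S1 is the atom they share. Look at the reactant to see what they hold together. It is a five-membered ring of S1, C3, C7, C6 and C8. S1 carries two oxygens, each drawn with a double bond, and these sulfur-oxygen bonds are drawn the same way on both sides of the arrow. C8 is a methylene carbon with two hydrogens. C7 and C6 carry one hydrogen each and share the one carbon-carbon double bond of the ring. C3 has no hydrogen: besides its bonds to S1 and C7, it carries a methyl group and an isobutyl group. These four different neighbours make C3 a stereocentre, drawn with one definite configuration.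

Now take the carbon chain. C3-C7 rises to a double bond. C6-C8 rises to a double bond. C7-C6 drops to a single bond. The four carbons remain joined in the sequence C3, C7, C6, C8, and no pair of atoms that stood apart in the reactant becomes bonded.

Two molecules result. One is sulfur dioxide, S1 with its two oxygens and no carbon. The other is an open-chain diene, in which C3 now has three neighbours and C8 is a methylene end. As drawn, the methyl group on C3 stands on the same side of C3-C7 as C6.

Geometries from B3LYP-D3(BJ)/def2-SVP; on them electronic energies in the gas phase, barriers from the reactant at its lowest located minimum.

The barrier of this step: 34.0 kcal/mol at M06-2X/def2-TZVP; 36.0 kcal/mol at ωB97M-V/def2-TZVP; the move, +2.0 kcal/mol.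

Among the 477 steps of its class computed alike the median move is +2.1 kcal/mol; between +1.7 kcal/mol and +2.7 kcal/mol lie eight of ten: this step lies inside that span.

Add the class's median to a barrier at M06-2X/def2-TZVP: in eight of ten or more of these steps the sum lay within 0.6 kcal/mol of the barrier at ωB97M-V/def2-TZVP; on a next step of the class allow for as much.

For this step too the sum came within the allowance: 36.1 kcal/mol, 0.1 kcal/mol from its barrier at ωB97M-V/def2-TZVP.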